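What sits around the reacting atoms? In `C[C@:5](c1ccoc1)([CH2:3][CH:6]=[CH2:7])[CH:4]=[CH2:8]` the carbon C5 carries four carbon groups: a methyl group, a furan ring, the methylene C3 and the vinyl carbon C4. C3 leads on to the alkene C6 and C7, and C4 is doubly bonded to the terminal C8.

Which bonds must change to reach `C/[C:5](c1ccoc1)=[CH:4]/[CH2:8][CH2:7][CH:6]=[CH2:3]`? C7-C8 forms and C3-C5 breaks. C6-C3 rises to a double bond, C5-C4 rises to a double bond, C7-C6 drops to a single bond, and C4-C8 drops to a single bond. The reacting atoms form a ring of six atoms at the transition state, in a boat shape.

How high would one put the climb from the structures alone? The forecaster reasoned that the furan ring on C5 would spread out radical-like character at the saddle point. It reasoned that the methyl group would help in the same direction. The forecaster thought that the boat shape should cost extra energy against a chair. For the reaction energy, the forecaster argued that the product alkene, more substituted and conjugated with the furan ring, should make the step downhill.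

Which convention applies to the energies? Throughout, energies are given in electronic energy at ωB97M-V/def2-TZVP//B3LYP-D3(BJ)/def2-SVP in the gas phase, unless something else is named, and a barrier is counted from the reactant at its lowest located minimum. The saddle point stands at a barrier in electronic energy above the reactant at its lowest located minimum at ωB97M-V/def2-TZVP//B3LYP-D3(BJ)/def2-SVP in the gas phase that comes to 47.9 kcal/mol. On the barrier, the blind forecast of 35.0 kcal/mol for the barrier in electronic energy above the reactant at its lowest located minimum at ωB97M-V/def2-TZVP//B3LYP-D3(BJ)/def2-SVP in the gas phase lies 12.9 kcal/mol under the calculated value. The blind forecast of -9.0 kcal/mol for the reaction energy in electronic energy between the separate, relaxed molecules of the two sides at ωB97M-V/def2-TZVP//B3LYP-D3(BJ)/def2-SVP in the gas phase lies 5.9 kcal/mol under the calculated value.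

What does the kind of energy do to this number? Adding vibrations, going from electronic energy to electronic energy with zero-point energy at B3LYP-D3(BJ)/def2-SVP in the gas phase lowers the barrier, counted from the reactant at its lowest located minimum, by 1.4 kcal/mol. Next, going from electronic energy to enthalpy at B3LYP-D3(BJ)/def2-SVP in the gas phase lowers the barrier, counted from the reactant at its lowest located minimum, by 1.7 kcal/mol. With the thermal terms complete, going from electronic energy to free energy (harmonic, 1 atm) at B3LYP-D3(BJ)/def2-SVP in the gas phase moves the barrier, counted from the reactant at its lowest located minimum, by 1.0 kcal/mol, which counts as about the same. With the low modes treated separately, the calculation has a barrier in free energy (low modes after Grimme, 1 atm) above the reactant at its lowest located minimum at ωB97M-V/def2-TZVP//B3LYP-D3(BJ)/def2-SVP in the gas phase that comes to 46.9 kcal/mol. The standard state of a free energy for a dissolved species is a fixed concentration of one mole per litre in place of a fixed gas pressure. With that standard state one finds a barrier in free energy (low modes after Grimme, 1 M) above the reactant at its lowest located minimum at ωB97M-V/def2-TZVP//B3LYP-D3(BJ)/def2-SVP in the gas phase that comes to 46.9 kcal/mol.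

What do other levels make of the same geometries? Side by side, the barrier in electronic energy above the reactant at its lowest located minimum in the gas phase, always with the saddle point and the minima on both sides as optimised at B3LYP-D3(BJ)/def2-SVP, comes to 37.8 kcal/mol at B3LYP-D3(BJ)/def2-SVP, 45.8 kcal/mol at M06-2X/6-311+G(d,p), 47.4 kcal/mol at ωB97X-D/6-311+G(d,p), 47.0 kcal/mol at ωB97X-D/def2-TZVP and 47.9 kcal/mol at ωB97M-V/def2-TZVP.

And a surrounding medium? For the polar case, going from the gas phase to the SMD (solvation model based on density) continuum model of acetonitrile at B3LYP-D3(BJ)/def2-SVP, in electronic energy, moves the barrier, counted from the reactant at its lowest located minimum, by 0.7 kcal/mol, which counts as about the same. For the other, going from the gas phase to the SMD (solvation model based on density) continuum model of toluene at B3LYP-D3(BJ)/def2-SVP, in electronic energy, moves the barrier, counted from the reactant at its lowest located minimum, by 0.6 kcal/mol, which counts as about the same.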